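`[CoH:4]<-1(<-[C-]#[O+])(<-[CH2:5]=[CH:3]1OC(=O)N1[C@H]2CC[C@@H]([C@@H]2CC1=O)C(OCc1ccccc1)=O)(<-[C-]#[O+])<-[C-:2]#[O+]`

Start with what stays the same: the fused lactam rings, their benzyl ester and the carbamate that ties them to C3 cross this step intact, as do the carbonyl ligands on cobalt. Here is the step, from start to end: `[CoH:4]<-1(<-[C-]#[O+])(<-[CH2:5]=[CH:3]1OC(=O)N1[C@H]2CC[C@@H]([C@@H]2CC1=O)C(OCc1ccccc1)=O)(<-[C-]#[O+])<-[C-:2]#[O+]>>[Co:4]([C@@H:3]([CH3:5])OC(N1[C@@H]2[C@H]([C@H](CC2)C(=O)OCc2ccccc2)CC1=O)=O)(<-[C-]#[O+])(<-[C-:2]#[O+])<-[C-]#[O+]`

What sits on the metal? The ligands of Co4 at the start include three carbon monoxide ligands, joined by H4 and by the alkene C3-C5, held side-on. And what moves? What happens here is a hydride shift from cobalt to the end carbon of a bound alkene. C5-H4 forms while Co4-H4 and Co4-C5 turn into an agostic contact. Both energies and geometries are those of OrbMol v2 (a neural network potential); OrbMol v2 imitates ωB97M-V/def2-TZVPD, and a small network trained at that level on similar steps corrected geometries and energies alike. At the start C2 stands opposite H4 on Co4, and at the end it stands beside H4.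

The forecaster had the structures, the type of step, the method and a remark on the start, but no number. The forecaster reasoned that the alkene had to turn about the metal before C5 could reach H4, and it judged that this turn cost some back-donation and pushed the substituent on C3 towards the neighbouring carbonyl ligands, making up much of the climb. It judged the alkene a modest acceptor, because the carbamate oxygen on C3 donates into it, and it expected a fairly loose hold that let the alkene slip and turn. It reasoned that hydride migration on a soft metal rich in carbonyl ligands was intrinsically easy, and it expected a modest barrier. It expected the hydrogen to reach the unsubstituted end C5, leaving a secondary alkyl on cobalt whose open site a beta-hydrogen contact from the new methyl group or the carbamate carbonyl oxygen could partly relieve. It weighed the strong new carbon-hydrogen bond and the firmer metal-carbon bond, helped by the oxygen on C3, against the lost alkene donation and the crowded secondary centre, and it judged the step only moderately downhill. Finally, it expected a compact, fairly early saddle, with H4 kept near cobalt and C5-H4 long but well developed.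

Now turn to the calculation: what did it find? Energies are gas-phase electronic energy, counted from the starting minimum. The step climbs over an 8.3 kcal/mol barrier. One starting conformer underlies the barrier. The forecast of 10.5 kcal/mol for the barrier ended up 2.2 kcal/mol too high. And the overall energy change? The end lies 3.5 kcal/mol below the start. The guess for the end minus the start, -5.0 kcal/mol, lay 1.5 kcal/mol too low. From the final form you face a return barrier of 11.8 kcal/mol.

Where does the hydrogen stand during the transfer? At the top of the barrier C5-H4 is 1.67 Å, in the final form 1.15 Å. The forecast of 1.72 Å for C5-H4 in the transition structure proved 0.05 Å too long. At the top of the barrier Co4-H4 comes to 1.49 Å; it is 1.47 Å in the starting form and 1.81 Å in the final form. The forecast of 1.53 Å for Co4-H4 at the saddle point was 0.04 Å too long. What about the carbons on cobalt? In the starting form Co4-C5 is 2.06 Å, at the top of the barrier 2.10 Å, in the final form 2.24 Å. Though it is not drawn, at the end H4 and C5 are still held by Co4, an agostic contact. At the top of the barrier Co4-C3 is 2.04 Å, in the final form 1.93 Å. C3-C5 runs from 1.39 Å through 1.40 Å at the top of the barrier to 1.50 Å. And the shape around the moving hydrogen? The angle C3-Co4-H4 measures 85° at the top of the barrier, and at the top of the barrier the angle Co4-H4-C5 comes to 83°. The alkene starts turned across the bond from Co4 to H4 and has not fully lined up at the saddle point.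

Last, you need the fine print. Electronic energies hold no zero-point energy, while a hydrogen moves in this step. All three points were computed as singlets. Forms with the ligands rearranged were not computed. No other reactive group of the molecule was examined. This is one step of the cycle, from a complex treated as already formed. The calculation did not choose which carbon ends on cobalt; the drawing set it.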